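`O=[C:6]([CH:2]=[N+:1]=[N-:5])[CH2:4]CCc1ccccc1`

On C2 of this molecule sit one hydrogen and the diazo group: N1 is bonded to C2, and N5 stands at the end of the group. As drawn, N1 carries a formal positive charge and N5 a formal negative one. Next to C2 stands the ketone carbon C6, which holds the carbonyl oxygen and has bonds to C2 and to C4. It carries no hydrogen. C4 is a methylene carbon, the first of three methylene groups in an unbranched chain that ends on a phenyl ring. Two further methylene groups therefore stand between C4 and the ring. The starting material is `[N-]=[N+]=CC(=O)CCCc1ccccc1`, and with the reacting atoms labelled it is `O=[C:6]([CH:2]=[N+:1]=[N-:5])[CH2:4]CCc1ccccc1`.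

The whole change is drawn as one step: `O=[C:6]([CH:2]=[N+:1]=[N-:5])[CH2:4]CCc1ccccc1>>[N:5]#[N:1].O=[C:6]=[CH:2][CH2:4]CCc1ccccc1`. C4 moves from C6 to C2, with its chain attached. The C4-C2 bond forms and the C4-C6 bond breaks. In the same step the C2-N1 bond breaks, and N1 and N5 leave as a nitrogen molecule, `[N:5]#[N:1]`. The N1-N5 link is drawn double in the diazo group and triple in that molecule. The C6-C2 bond rises to a double bond.

The organic product is the ketene `O=[C:6]=[CH:2][CH2:4]CCc1ccccc1`, and neither product carries a formal charge. In the ketene, C6 has a double bond to the carbonyl oxygen and a double bond to C2, and it holds nothing else. C2 keeps its hydrogen and now bears C4. The chain of three methylene groups is intact, and the phenyl ring stays at its end, now on the chain that hangs from C2.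

A card of this reaction's class is counted over 56 reactions that we have computed ourselves, each with a path that joins its two ends; each is, as drawn, a Wolff rearrangement; all of them start from a diazoketone in which a primary carbon shifts (Wolff). Energies are electronic energies at ωB97M-V/def2-TZVP//B3LYP-D3(BJ)/def2-SVP in the gas phase; a barrier counts from the minimum at the reactant end of the path. Eight of ten barriers of the card lie between 33.0 kcal/mol and 36.1 kcal/mol; the median is 34.0 kcal/mol. The card's test on itself: each member is left out in turn and given the median of the others; the mean absolute error is 1.0 kcal/mol, and 88% of the estimates lie within two kcal/mol. The card's estimate for this reaction, made without it, comes to 34.0 kcal/mol. Calculated, the barrier is 33.2 kcal/mol. That lies inside the span of the card's middle eight tenths. The estimate is 0.8 kcal/mol too high; this miss is about as large as the card's mean error, 1.0 kcal/mol. At the saddle point, C4-C2: between 2.20 Å and 2.24 Å in eight of ten of the card's reactions, 2.22 Å by the card's estimate, 2.24 Å in the calculation; C4-C6: between 1.59 Å and 1.64 Å in eight of ten of the card's reactions, 1.60 Å by the card's estimate, 1.60 Å in the calculation; C2-N1: between 2.11 Å and 2.23 Å in eight of ten of the card's reactions, 2.19 Å by the card's estimate, 2.25 Å in the calculation. Judged by how far the bond changes have come, the transition state is central.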